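The forecaster pictured a nitrogen lone pair swinging onto the distal alkene carbon. That is a fair place to begin, and the drawn structures can be checked against it. The reactant is `C/C(C#N)=C\NN(C)N`, or with labels `CN(N)[NH:5]/[CH:1]=[C:8](\C)C#N`. N5 carries a hydrogen and is joined to C1; C1 is doubly bonded to C8; C8 carries a methyl group and a cyano group. In the product, `CN(N)[N@@H+:5]1[CH-:1][C@:8]1(C)C#N`, the N5-C8 bond forms, so the three atoms N5, C1 and C8 make a three-membered ring. N5 is drawn with a positive formal charge and C1 with a negative one. No atom leaves and no hydrogen changes place.

What would one have to know to guess the height of the climb? The forecaster reasoned that the conjugated system of the reactant would have to be given up. It reasoned that the cyano group should give no support to a negative charge on C1, since the group stands on C8. The forecaster thought that a small ring with separated charges, without any surrounding medium, should place the product high above the reactant. From this the forecaster concluded that the barrier should be the cost of the product plus an extra amount on top. It reasoned further that the transition state should look like the product, and that the new bond should already be short there. A late saddle point was expected.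

Now the questions, one at a time. How close have N5 and C8 come at the top of the path? The calculation gives an N5-C8 distance of 1.78 Å at the transition state, to be set beside an N5-C8 distance of 1.50 Å at the product end of the path. Is the stationary point a true saddle point? It has a single imaginary frequency of 694i cm-1, and the path runs in one stage.

A distance alone does not say how much bond there is. For that a convention has to be fixed: by bond order is meant the Wiberg bond order in the IAO basis, by charge the IAO charge, at B3LYP-D3(BJ)/def2-SVP. The calculation then gives a bond order of 0.55 for N5-C8 at the transition state, and N5-C8 has covered 60% of the way to its product bond order. What of the other two edges of the ring? The calculation gives a bond order of 1.18 for C8-C1 and a bond order of 1.00 for N5-C1.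

Where does the charge sit while the ring closes? The calculation gives N5 with a charge of -0.22 e at the reactant end of the path and C8 with a charge of -0.12 e. At the top of the path it gives N5 with a charge of -0.12 e at the transition state and C8 with a charge of 0.15 e.

Only now the energy, and again the convention comes before the number: energies are given in electronic energy at ωB97M-V/def2-TZVP//B3LYP-D3(BJ)/def2-SVP in the gas phase, unless something else is named, and a barrier is counted from the minimum at the reactant end of the path. How high does the product lie? The calculation gives a reaction energy of 66.5 kcal/mol in electronic energy between the minima at the two ends of the path at ωB97M-V/def2-TZVP//B3LYP-D3(BJ)/def2-SVP in the gas phase. How high is the saddle point? The calculation gives a barrier of 83.3 kcal/mol in electronic energy above the minimum at the reactant end of the path at ωB97M-V/def2-TZVP//B3LYP-D3(BJ)/def2-SVP in the gas phase.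

The verdicts remain, item by item. On the new bond: the blind forecast of 1.80 Å for N5-C8 at the transition state came out 0.02 Å too long, which counts as a hit. On the place of the saddle point along the path: the blind forecast that the transition state would be late does not hold: the saddle point is central. On the barrier: the blind forecast of 48.0 kcal/mol for the barrier in electronic energy above the minimum at the reactant end of the path at ωB97M-V/def2-TZVP//B3LYP-D3(BJ)/def2-SVP in the gas phase came out 35.3 kcal/mol too low.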